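We put the step on the board and look at what sits where: `CO[B:8](OC)[C@H:9]1[CH:2]=[CH:5][CH:1]=[C:3]1c1ccncc1>>CO[B:8](OC)[C@@:3]1(c2ccncc2)[CH:9]=[CH:2][CH:5]=[CH:1]1`. On the left, B8 carries two methoxy groups and is bonded to C9, and C9 also holds a hydrogen. Next to C9 in the ring stands C3, which bears the pyridine ring. C3-C1 and C5-C2 are drawn double. On the right, B8 and the pyridine ring both stand on C3. So B8-C3 forms and B8-C9 breaks in the same step. Around the ring, C9-C2 rises to a double bond, C1-C5 rises to a double bond, C3-C1 drops to a single bond, and C5-C2 drops to a single bond.

The step drawn here, read from left to right, is a [1,5]-sigmatropic shift of a boryl group around a cyclopentadiene ring.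

Now let us ask what we mean when we say "the barrier". How high is the saddle point between these two structures? What happens to that number as we move from one kind of energy to the next? And from where do we count?

We need a convention on the board: the level is ωB97M-V/def2-TZVP//B3LYP-D3(BJ)/def2-SVP in the gas phase and the energies are given in electronic energy, unless something else is named; a barrier is counted from the reactant at its lowest located minimum. For this saddle point, the calculation finds a barrier in electronic energy above the reactant at its lowest located minimum at ωB97M-V/def2-TZVP//B3LYP-D3(BJ)/def2-SVP in the gas phase that comes to 20.2 kcal/mol. With the zero-point energy included, we write down a barrier in electronic energy with zero-point energy above the reactant at its lowest located minimum at ωB97M-V/def2-TZVP//B3LYP-D3(BJ)/def2-SVP in the gas phase that comes to 18.9 kcal/mol. Next comes a barrier in enthalpy above the reactant at its lowest located minimum at ωB97M-V/def2-TZVP//B3LYP-D3(BJ)/def2-SVP in the gas phase that comes to 18.7 kcal/mol.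

The next quantity is the one that weighs heat and disorder together in the climb to the transition state. The harmonic treatment gives us a barrier in free energy (harmonic, 1 atm) above the reactant at its lowest located minimum at ωB97M-V/def2-TZVP//B3LYP-D3(BJ)/def2-SVP in the gas phase that comes to 19.8 kcal/mol. Turning to the low modes, we have a barrier in free energy (low modes after Grimme, 1 atm) above the reactant at its lowest located minimum at ωB97M-V/def2-TZVP//B3LYP-D3(BJ)/def2-SVP in the gas phase that comes to 19.4 kcal/mol. Now we change the standard state, and the harmonic treatment gives a barrier in free energy (harmonic, 1 M) above the reactant at its lowest located minimum at ωB97M-V/def2-TZVP//B3LYP-D3(BJ)/def2-SVP in the gas phase that comes to 19.8 kcal/mol. The same standard state with the low modes treated gives a barrier in free energy (low modes after Grimme, 1 M) above the reactant at its lowest located minimum at ωB97M-V/def2-TZVP//B3LYP-D3(BJ)/def2-SVP in the gas phase that comes to 19.4 kcal/mol.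

Now the starting point. So far, every count has begun at the reactant at its lowest located minimum. The path has a minimum at its reactant end, and that is a starting point of its own. From that zero, we read a barrier in electronic energy above the minimum at the reactant end of the path at ωB97M-V/def2-TZVP//B3LYP-D3(BJ)/def2-SVP in the gas phase that comes to 18.2 kcal/mol.

Where does the step lead? The step has a 6.4 kcal/mol reaction energy in electronic energy between the minima at the two ends of the path at ωB97M-V/def2-TZVP//B3LYP-D3(BJ)/def2-SVP in the gas phase. The step shows an 8.6 kcal/mol reaction energy in electronic energy between the minima at the two ends of the path at B3LYP-D3(BJ)/def2-SVP in the gas phase.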